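`CC(C)(C)[c:2]1[n:1][n:7][cH:8][n:9][n:11]1.C[C:6]#[CH:4]`

Which bonds have to be made and broken among the labelled atoms C2, C8, C4 and C6 in `CC(C)(C)[c:2]1[n:1][n:7][cH:8][n:9][n:11]1.C[C:6]#[CH:4]>>CC(C)(C)[C@:2]12[N:1]=[N:7][C@H:8]([N:9]=[N:11]1)[C:6](C)=[CH:4]2`? The step drawn here, read from left to right, is a Diels-Alder reaction of an azine with an alkyne.

What are the two molecules on the left? One is a tetrazine, a six-membered ring of C2, N1, N7, C8, N9 and N11 in which each carbon has a nitrogen on either side. The other is propyne, whose triple bond is C4-C6.

Which bonds are new on the product side? C2-C4 forms and C8-C6 forms, two new bonds. No pair of bonded atoms is parted altogether.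

What becomes of the bonds already there? In the ring of the tetrazine, C2-N1, C2-N11, N7-C8 and N9-C8 each drop to a single bond, while N1-N7 and N11-N9 each rise to a double bond. C4-C6 drops to a double bond.

What is the molecule on the right? It is a single bicyclic molecule with C2 and C8 as its bridgeheads, linked by three bridges of two atoms each: N1 and N7, N11 and N9, C4 and C6.

What sits at the reacting atoms? C2 carries the tert-butyl group, C8 a hydrogen, C6 the methyl group and C4 a hydrogen.

The two levels differ in how the energy is computed, not in the structures: the geometries are those of B3LYP-D3(BJ)/def2-SVP; the comparison is of electronic energies in the gas phase; by reaction energy is meant the difference between the separate, relaxed molecules of the two sides. For this step the calculation gives a reaction energy of -30.9 kcal/mol at B3LYP/def2-SVP and of -39.8 kcal/mol at B3LYP-D3(BJ)/def2-SVP; that is a shift of -8.9 kcal/mol. Over 182 counted steps of this class, the median shift is -8.8 kcal/mol and eight of ten fall between -11.0 kcal/mol and -6.9 kcal/mol; this step, one of those counted, lies inside that span. Given a further step of the class, the class's rule gives that step's reaction energy at B3LYP-D3(BJ)/def2-SVP as the one at B3LYP/def2-SVP less 8.8 kcal/mol, give or take 2.2 kcal/mol, as far as that span reaches from the median; the margin is on the shift between the two levels alone, not on how accurate either level is. This step by the rule: -30.9 kcal/mol less 8.8 kcal/mol comes to -39.7 kcal/mol; at B3LYP-D3(BJ)/def2-SVP the calculation gives -39.8 kcal/mol, 0.1 kcal/mol away, inside the margin; without the median shift the two values lie 8.9 kcal/mol apart.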